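Look with me at the starting molecule, `CC1(C)[N:7]=[CH:5]O[CH2:4]1`, and read what sits around the reacting atoms. It is a five-membered ring. N7 is doubly bonded to C5, and C5 carries one hydrogen and the ring oxygen. That oxygen is joined on its other side to C4, a methylene carbon, and H4 is one of the hydrogens on C4. Between C4 and N7 stands a ring carbon with two methyl groups. So C4 and N7 are both neighbours of that same carbon, and you can see that they are not bonded to each other.

What must happen to reach `CC1(C)[NH:7][CH:5]=[O+][CH-:4]1`? Read it off the drawing. C4-H4 breaks, and N7-H4 forms. The C5-N7 bond drops to a single bond, and the double bond is now drawn from C5 to the ring oxygen. What about formal charges? The reactant has none; the product is drawn with a positive charge on the oxygen and a negative charge on C4. The ring itself stays closed, and the two methyl groups are untouched.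

Now you have a hydrogen that changes places across a ring and a product with separated charges. How high is the barrier for that? And how far does the answer depend on the level at which you ask? Those are the two questions for today. Before any energy, the convention: the level is B3LYP-D3(BJ)/def2-SVP in the gas phase and the energies are given in electronic energy, unless something else is named; a barrier is counted from the minimum at the reactant end of the path. The saddle point and the minima on both sides were optimised there, and each other level is a single point on those structures.

Take the barrier itself. For this hydrogen shift, the barrier in electronic energy above the minimum at the reactant end of the path in the gas phase, always with the saddle point and the minima on both sides as optimised at B3LYP-D3(BJ)/def2-SVP, comes to 81.5 kcal/mol at B3LYP-D3(BJ)/def2-SVP, 81.6 kcal/mol at B3LYP/def2-SVP, 83.9 kcal/mol at M06-2X/def2-TZVP and 83.1 kcal/mol at ωB97M-V/def2-TZVP.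

And the energy of the charge-separated product? At the geometry's own level the calculation finds a 58.2 kcal/mol reaction energy in electronic energy between the minima at the two ends of the path at B3LYP-D3(BJ)/def2-SVP in the gas phase. Next in line you get a 58.3 kcal/mol reaction energy in electronic energy between the minima at the two ends of the path at B3LYP/def2-SVP//B3LYP-D3(BJ)/def2-SVP in the gas phase. Then comes a 63.4 kcal/mol reaction energy in electronic energy between the minima at the two ends of the path at M06-2X/def2-TZVP//B3LYP-D3(BJ)/def2-SVP in the gas phase. The fourth level yields a 63.5 kcal/mol reaction energy in electronic energy between the minima at the two ends of the path at ωB97M-V/def2-TZVP//B3LYP-D3(BJ)/def2-SVP in the gas phase.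

Now the shifts of the barrier, in the same order of levels. To begin, set against B3LYP-D3(BJ)/def2-SVP, B3LYP/def2-SVP//B3LYP-D3(BJ)/def2-SVP moves the barrier, counted from the minimum at the reactant end of the path, by 0.1 kcal/mol, which counts as about the same, both in electronic energy in the gas phase. Which way does the next one go? Here, set against B3LYP-D3(BJ)/def2-SVP, M06-2X/def2-TZVP//B3LYP-D3(BJ)/def2-SVP raises the barrier, counted from the minimum at the reactant end of the path, by 2.4 kcal/mol, both in electronic energy in the gas phase. And for the remaining level, set against B3LYP-D3(BJ)/def2-SVP, ωB97M-V/def2-TZVP//B3LYP-D3(BJ)/def2-SVP raises the barrier, counted from the minimum at the reactant end of the path, by 1.6 kcal/mol, both in electronic energy in the gas phase.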